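The bonds to be made and broken go by the atom labels of the reaction `C[O:4][CH3:6].[H]/[N:9]=[C:7](\C)OC>>CO[C:7](C)([NH:9][CH3:6])[O:4]C`. The steps of one class all share one pattern of changing bonds between the same elements; in this step a carbon-nitrogen bond forms, a carbon-oxygen bond forms, a carbon-oxygen bond breaks and a carbon-nitrogen double bond becomes a single bond; the members are steps that start from two molecules, taken from a public data set and computed anew. For the class it counts which bonds change and which of them share an atom, nothing else in the molecules; no member has more than 10 non-hydrogen atoms. On the left stands dimethyl ether, in which O4 carries two methyl groups, C6 being the carbon of one of them. Its partner is methyl acetimidate: C7 carries a methyl group and a methoxy group and is joined by a double bond to N9, which bears one hydrogen. Neither molecule carries a formal charge. The ether holds the carbon-oxygen single bond that is to be broken, and the imidate holds the carbon-nitrogen double bond, with C7 and N9 as its two ends. C6-O4 breaks, and each of its two atoms finds a new partner at that double bond: C6 at N9, O4 at C7. N9-C6 forms as a new bond, C7-O4 forms as a new bond, and C7-N9 drops to a single bond. These four atoms, N9, C6, O4 and C7, are the reacting atoms, and at the saddle point they form a ring of four atoms. In the product, C7 bears two methoxy groups, a methyl group and the nitrogen, and N9 bears a methyl group, one hydrogen and C7. On geometries from B3LYP-D3(BJ)/def2-SVP throughout: electronic energies in the gas phase, with barriers from the separated molecules. Between B3LYP-D3(BJ)/def2-SVP and ωB97M-V/def2-TZVP this step's barrier moves by +5.0 kcal/mol: from 74.2 kcal/mol to 79.2 kcal/mol. Among the 70 steps of its class computed alike the median move is +4.3 kcal/mol; between +2.3 kcal/mol and +7.9 kcal/mol lie eight of ten: this step lies inside that span. A next step of this class computed alike: its barrier at B3LYP-D3(BJ)/def2-SVP plus the class's median, give or take 3.6 kcal/mol, is what to expect at ωB97M-V/def2-TZVP: it held in eight of ten or more of these steps. Taken as it is, this step's barrier at B3LYP-D3(BJ)/def2-SVP misses the one at ωB97M-V/def2-TZVP by 5.0 kcal/mol; adding the median gives 78.5 kcal/mol and leaves 0.7 kcal/mol: within the allowance. The 70 steps counted include this step.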